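The forecaster's first thought on `[CH:7](/C(SCc1ccccc1)=O)=[CH:6]\c1ccccc1.o1[cH:9][cH:4][cH:2][cH:3]1>>c1cccc(CSC(=O)[C@H:7]2[C@H:9]3[CH:4]=[CH:2][C@@H:3]([C@@H:6]2c2ccccc2)O3)c1` was that the furan should be a poor diene because it would have to give up the stabilisation of its ring. As drawn, the step is a Diels-Alder reaction. What has to be known about the other partner? The forecaster judged that the substrate should be only a moderately strong dienophile. It reasoned that the thioester group should be a somewhat better acceptor than an ordinary ester and should help a little. It thought that the phenyl ring on C6 should count against the reaction because it would lose its conjugation with the double bond as C6 pyramidalised. And what should the absence of any surroundings do? The forecaster argued that dispersion attraction between the furan and the aromatic rings in the gas phase should pull the barrier down. The forecaster concluded that its figure for the barrier should rest on the balance of these points.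

Which of the new bonds should then be the shorter at the saddle point? The forecaster reasoned that electron density should flow from the furan into the acceptor. It pictured C3 attacking C6 as the beta carbon of the unsaturated thioester, and it expected enolate-like character to build at C7. It concluded that C6-C3 should be the shorter forming bond and that C7-C9 should be the longer. It thought that the phenyl ring on C6 should moderate that difference and should leave its direction unreversed. It reasoned that a poor diene should push the forming bonds to be fairly short.

What is the barrier, then? For the energies, the scale is gas-phase electronic energy, from the separated molecules. The origin of the energies and geometries is OrbMol v2 (a neural network potential). The potential approximates ωB97M-V with def2-TZVPD. A small network trained on like steps at the potential's target DFT level corrected geometries and energies alike. Before the height of the saddle point, what separates the two sides? Across the step the computation returns a reaction energy of -11.4 kcal/mol between the separate, relaxed molecules of both sides. The transition state presents an activation barrier of 16.7 kcal/mol. The blind guess of 21.0 kcal/mol for the barrier was 4.3 kcal/mol too high. The barrier rests on a single starting conformer.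

Next come the bonds, and here a definition is needed. In this text, the charges and the Wiberg bond orders are from GFN2-xTB. In the product, C6 is bonded to C3, C7 is bonded to C9, and the oxygen bridges C3 and C9. Comparing the drawn sides, C7-C6 drops to a single bond, C3-C2 and C4-C9 each drop to a single bond, and C2-C4 turns into a double bond. What do these bonds look like at the transition state? The old alkene link appears as C7-C6 with a bond order of 1.36 at the transition state. The furan carbons give C3-C2 with a bond order of 1.28, C2-C4 with a bond order of 1.56 and C4-C9 with a bond order of 1.32.

What does a finished new bond look like here? The calculation gives a C6-C3 distance of 1.57 Å at the product end and a C7-C9 distance of 1.57 Å at the product end. And the new bonds at the saddle point itself? The optimised structure shows C6-C3 with a bond order of 0.43 in the transition state and a C6-C3 distance of 2.01 Å at the transition state. The guess of 2.08 Å for C6-C3 turned out 0.07 Å too long. The remaining new bond appears as C7-C9 with a bond order of 0.31 and a C7-C9 distance of 2.21 Å in the transition structure. The guess of 2.40 Å for C7-C9 was 0.19 Å too long. The carbonyl group on the alkene lies under the diene (endo), and the other approach is not told here.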